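`C[C:6]1(C)[C:8](=O)[O:4][C@H:9]1C(=O)C(F)(F)F`

Which bonds change when this lactone with its trifluoroacetyl group splits into two molecules, and how is its barrier to be read?

Good question, and the drawing answers its opening part: at the reacting atoms you find two methyl groups on C6, a carbonyl oxygen on C8, and a hydrogen and a trifluoroacetyl group on C9, in the step `C[C:6]1(C)[C:8](=O)[O:4][C@H:9]1C(=O)C(F)(F)F>>C[C:6](C)=[C:8]=O.O=C(C(F)(F)F)[CH:9]=[O:4]`.

The step drawn here, read from left to right, is a [2+2] cycloreversion of a beta-lactone to a ketene and a carbonyl compound.

The reactant, `C[C:6]1(C)[C:8](=O)[O:4][C@H:9]1C(=O)C(F)(F)F`, holds one ring of four atoms. Walk around it: C6 is bonded to C8, C8 to O4, O4 to C9, and C9 back to C6. C8 is the carbonyl carbon of the lactone, bearing its exocyclic oxygen by a double bond and the ring oxygen O4 by a single bond. C6 is a quaternary carbon, with its two methyl groups and the ring atoms C8 and C9. C9 is the one stereocentre drawn, and its four partners are hydrogen, O4, C6 and the carbonyl carbon of the trifluoroacetyl group. That ketone carbonyl stands outside the ring, is drawn the same on both sides of the arrow, and carries the trifluoromethyl group.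

Now the changes. Two opposite sides of the ring break, C6-C9 and O4-C8. Of the two sides that remain, C6-C8 rises to a double bond, and C9-O4 rises to a double bond. No hydrogen changes its atom, and every species is drawn neutral.

What is new is a pair of molecules in place of the ring. In `C[C:6](C)=[C:8]=O`, dimethylketene, C8 stands between two double bonds. In `[O:4]=[CH:9]C(=O)C(F)(F)F`, C9 is an aldehyde carbon, no longer a stereocentre, directly bonded to the ketone carbonyl.

In this class one molecule passes through the saddle point; level, geometries and harmonic frequencies: B3LYP-D3(BJ)/def2-SVP, gas phase; both barriers count from the reactant at its lowest located minimum.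

Vibrations keep half a quantum each even at absolute zero: the zero-point energy; its change on the way to the saddle point goes into the barrier.

In electronic energy 56.2 kcal/mol, with zero-point energy 53.3 kcal/mol: this reaction's correction comes to -2.9 kcal/mol.

In the 166 reactions counted for this class the median correction is -3.0 kcal/mol, four in five from -3.5 kcal/mol to -2.6 kcal/mol.

For a further reaction of the class: its electronic barrier less 3.0 kcal/mol, margin 0.5 kcal/mol: enough in at least four of five counted reactions.

Here: 53.2 kcal/mol with the median correction, 53.3 kcal/mol by the calculation: 0.1 kcal/mol apart, inside the margin.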